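Exam question: follow the step `[N-:3]=[N+:7]=[O:4].COC(OC)[CH:2]=[CH2:5]>>COC(OC)[C@H:2]1[O:4][N:7]=[N:3][CH2:5]1` along its computed path, from the reactant end to the product end, and state where its transition state lies and how high its barrier is.

Answer: two bonds have to be made, O4-C2 and N3-C5. As drawn, O4-N7 drops to a single bond, and C2-C5 drops to a single bond. Nitrous oxide is a chain of three atoms, with N7 in the middle, N3 at one terminus and O4 at the other; as drawn, N3 carries a formal negative charge and N7 a formal positive charge. In the alkene, C5 is the methylene end of the double bond, and C2 carries one hydrogen and the carbon that holds the two methoxy groups. O4 has to reach the substituted carbon C2, and N3 has to reach the methylene carbon C5. The drawn product has a five-membered ring in the sequence C2, O4, N7, N3, C5, with a double bond between N7 and N3 and no formal charge on any ring atom.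

As drawn, from left to right, this step is a 1,3-dipolar cycloaddition of nitrous oxide to an alkene.

In what follows, charges are IAO charges and bond orders are Wiberg bond orders in the IAO basis. The path runs in one stage. For the energies along it, energies are given in electronic energy at B3LYP-D3(BJ)/def2-SVP in the gas phase and a barrier is counted from the complex of the two partners, unless something else is named.

The pairs of atoms to watch along the path are O4 with C2 and N3 with C5. In the calculation, 25% into the stretch of the path in which the bonds change, the electronic energy at B3LYP-D3(BJ)/def2-SVP in the gas phase stands at 21.9 kcal/mol above the complex of the two partners; O4-C2 is 2.27 Å long (bond order 0.15), N3-C5 is 2.23 Å long (0.20).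

Where does the transition state lie? The transition state lies at 46% of the stretch of the path in which the bonds change. How far have the bond changes come at that point? Judged by how far the bond changes have come at the transition state, 40% on average (under 40% early, over 60% late), the transition state is central; the per cent of the stretch says where it lies on the way, which is another measure. How high is the barrier at this saddle point? The calculation gives a barrier of 26.1 kcal/mol above the complex of the two partners, in electronic energy at B3LYP-D3(BJ)/def2-SVP in the gas phase. Beside it stands a barrier of 30.2 kcal/mol above the complex of the two partners, in electronic energy at ωB97M-V/def2-TZVP//B3LYP-D3(BJ)/def2-SVP in the gas phase.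

On the product side of the saddle point, the atoms to look at are the same four, O4, C2, N3 and C5. Along the computed path, 74% into the stretch of the path in which the bonds change, the electronic energy at B3LYP-D3(BJ)/def2-SVP in the gas phase stands at 16.1 kcal/mol above the complex of the two partners; O4-C2 is 1.84 Å long (bond order 0.64), N3-C5 is 1.70 Å long (0.80). At 74% of that stretch the path is not yet at its end: the energy there lies 22.4 kcal/mol above the minimum at the product end of the path. The step comes out with a -6.3 kcal/mol reaction energy between the minima at the two ends of the path, in electronic energy at B3LYP-D3(BJ)/def2-SVP in the gas phase.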